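`CO[C:7]([CH:4]=[CH2:3])=[CH2:5].O=C1C=CC(=O)[CH:2]=[C:8]1Br`

I need two new bonds: C3-C8 forms and C5-C2 forms. C4-C7 rises to a double bond. C3-C4 drops to a single bond, C7-C5 drops to a single bond, and C8-C2 drops to a single bond. I read the partners next. The diene `[CH2:3]=[CH:4][C:7](=[CH2:5])OC` has its methoxy group on C7, and its two ends are C3 and C5. The quinone `O=C1C=CC(=O)[C:8](Br)=[CH:2]1` has bromine on C8 and hydrogen on C2. The drawn product `CO[C:7]1=[CH:4][CH2:3][C@:8]2(Br)C(=O)C=CC(=O)[C@@H:2]2[CH2:5]1` holds a new six-membered ring through C3, C4, C7, C5, C2 and C8, and bromine stays on C8.

Now the structures behind the energies. The saddle point and the minima on both sides were optimised at B3LYP-D3(BJ)/def2-SVP in gas phase. At the saddle point the reacting atoms form a ring of six atoms, and the shape is exo. Every other level I look at is a single point on those structures.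

Two questions are open. How high is the barrier, and what does the reaction energy come to? And how far do those numbers differ from level to level?

I fix the convention before any energy: barriers are counted from the separated molecules; unless something else is named they are given in electronic energy, in the gas phase, at B3LYP-D3(BJ)/def2-SVP.

I start with the geometry's own level. The calculation finds a 9.4 kcal/mol barrier in electronic energy above the separated molecules at B3LYP-D3(BJ)/def2-SVP in the gas phase. Between the two sides it has a reaction energy in electronic energy between the separate, relaxed molecules of the two sides at B3LYP-D3(BJ)/def2-SVP in the gas phase that comes to -45.3 kcal/mol.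

I take the others by name, one at a time. I begin with the level that shares its basis set with the geometry's level. Here the step carries a 22.2 kcal/mol barrier in electronic energy above the separated molecules at B3LYP/def2-SVP//B3LYP-D3(BJ)/def2-SVP in the gas phase. For the two sides I get a reaction energy in electronic energy between the separate, relaxed molecules of the two sides at B3LYP/def2-SVP//B3LYP-D3(BJ)/def2-SVP in the gas phase that comes to -33.8 kcal/mol. I note the shift. Going from B3LYP-D3(BJ)/def2-SVP to B3LYP/def2-SVP//B3LYP-D3(BJ)/def2-SVP, in electronic energy in the gas phase, raises the barrier, counted from the separated molecules, by 12.8 kcal/mol.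

I keep the name and change the basis set. On those geometries the step now has a 21.5 kcal/mol barrier in electronic energy above the separated molecules at B3LYP/6-31G(d)//B3LYP-D3(BJ)/def2-SVP in the gas phase. The two sides come out with a reaction energy in electronic energy between the separate, relaxed molecules of the two sides at B3LYP/6-31G(d)//B3LYP-D3(BJ)/def2-SVP in the gas phase that comes to -33.3 kcal/mol. Again I write down the shift. Going from B3LYP-D3(BJ)/def2-SVP to B3LYP/6-31G(d)//B3LYP-D3(BJ)/def2-SVP, in electronic energy in the gas phase, raises the barrier, counted from the separated molecules, by 12.0 kcal/mol.

On to another name. The step now has a 13.3 kcal/mol barrier in electronic energy above the separated molecules at M06-2X/6-31G(d)//B3LYP-D3(BJ)/def2-SVP in the gas phase. Its two sides are separated by a reaction energy in electronic energy between the separate, relaxed molecules of the two sides at M06-2X/6-31G(d)//B3LYP-D3(BJ)/def2-SVP in the gas phase that comes to -50.1 kcal/mol. Going from B3LYP-D3(BJ)/def2-SVP to M06-2X/6-31G(d)//B3LYP-D3(BJ)/def2-SVP, in electronic energy in the gas phase, raises the barrier, counted from the separated molecules, by 3.8 kcal/mol.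

One level remains. In the calculation the step carries a 10.1 kcal/mol barrier in electronic energy above the separated molecules at PBE0-D3(BJ)/def2-TZVP//B3LYP-D3(BJ)/def2-SVP in the gas phase. For reactants and product I have a reaction energy in electronic energy between the separate, relaxed molecules of the two sides at PBE0-D3(BJ)/def2-TZVP//B3LYP-D3(BJ)/def2-SVP in the gas phase that comes to -48.0 kcal/mol. Going from B3LYP-D3(BJ)/def2-SVP to PBE0-D3(BJ)/def2-TZVP//B3LYP-D3(BJ)/def2-SVP, in electronic energy in the gas phase, moves the barrier, counted from the separated molecules, by 0.7 kcal/mol, which counts as about the same.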